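The drawing comes first: `[H]/N=[C:8](\[NH:4]C)[CH:5](C)/[CH:1]=N/[H]>>C[CH:5]=[C:8]=N.[H]/N=[CH:1]/[NH:4]C`.

At first sight the forecaster thought of a rearrangement and a fragmentation in one move, run through a small ring. The structures themselves are easy to read. N4 carries a methyl group and a hydrogen and is bonded to C8, and C8 also holds a doubly bonded nitrogen. C5 carries the other methyl group and joins C8 to C1. C1 is an imine carbon with a doubly bonded nitrogen of its own. To get from the left side to the right, the new bond N4-C1 forms, C5-C1 breaks and N4-C8 breaks, while C5-C8 rises to a double bond. That leaves two molecules: `C[CH:5]=[C:8]=N`, a cumulated chain of C5, C8 and nitrogen, and `[H]/N=[CH:1]/[NH:4]C`, in which N4 is bonded to C1. The atoms N4, C8, C5 and C1 make up the ring of four at the transition state.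

The forecaster reasoned that a ring this small should carry a penalty of its own. It argued that overlap through the ring would be poor. The forecaster thought the lone pair on N4 could attack C1, and, mistakenly, that the nitrogen on C8 could take up an electron pair left behind when N4 departs; in fact N4 takes the N4-C8 bonding pair with it. Even so, the forecaster expected that penalty to weigh on the barrier. It reasoned that C5-C1 must stretch a good way before N4 could reach C1. The forecaster expected N4-C8 to be only partly stretched at that point. The forecaster pictured the new N4-C1 bond as still clearly longer than a normal carbon-nitrogen single bond. The forecaster judged the transition state to be central, about midway in its geometry.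

How high is the climb? Barriers are counted from the minimum at the reactant end of the path; unless something else is named they are given in electronic energy, in the gas phase, at ωB97M-V/def2-TZVP//B3LYP-D3(BJ)/def2-SVP. In the calculation, on the geometries optimised at B3LYP-D3(BJ)/def2-SVP, the saddle point's and those of the minima on both sides, the barrier in electronic energy above the minimum at the reactant end of the path in the gas phase comes to 73.2 kcal/mol at B3LYP-D3(BJ)/def2-SVP, 71.9 kcal/mol at M06-2X/def2-TZVP and 73.0 kcal/mol at ωB97M-V/def2-TZVP. The blind forecast of 52.0 kcal/mol for the barrier in electronic energy above the minimum at the reactant end of the path at ωB97M-V/def2-TZVP//B3LYP-D3(BJ)/def2-SVP in the gas phase was 21.0 kcal/mol too low. The step from end to end carries a reaction energy in electronic energy between the minima at the two ends of the path at ωB97M-V/def2-TZVP//B3LYP-D3(BJ)/def2-SVP in the gas phase that comes to 28.9 kcal/mol.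

Next comes the bond that is cut. The optimised structures show C5-C1 at 1.52 Å at the reactant end of the path and C5-C1 at 1.95 Å at the transition state. The forecast of 2.05 Å for C5-C1 was 0.10 Å too long, which counts as a hit.

Then the new bond to nitrogen. The computed path has N4-C1 at 1.36 Å at the product end of the path, set beside N4-C1 at 1.56 Å at the transition state. The forecast of 1.90 Å for N4-C1 was 0.34 Å too long. The old bond to that nitrogen has N4-C8 at 1.37 Å at the reactant end of the path and N4-C8 at 1.53 Å at the transition state.

What do the atoms in the ring carry? The bond orders are of Wiberg's kind, in the IAO basis and the charges are IAO charges, at B3LYP-D3(BJ)/def2-SVP. The nitrogen in the ring has a charge of -0.35 e on N4 at the reactant end of the path and a charge of -0.14 e on N4 at the transition state. The carbon that bears the methyl group has a charge of -0.14 e on C5 at the reactant end of the path and a charge of -0.27 e on C5 at the transition state.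

Now the bonds themselves, at the saddle point. The calculation has a bond order of 0.79 for N4-C1, a bond order of 0.52 for C5-C1 and a bond order of 0.83 for N4-C8. The bond that ends up double in the cumulated chain stands at a bond order of 1.13 for C5-C8. The bond order of N4-C8 at the transition state, 0.83, is larger than that of C5-C1, 0.52.

How far has each bond come? N4-C1 stands at 64% of its change in bond order at the transition state, C5-C1 stands at 48% of its change in bond order and N4-C8 stands at 30% of its change in bond order. N4-C1 is further along than C5-C1 at the transition state, and N4-C1 is further along than N4-C8 at the transition state. Following the whole path, along the path C5-C1 changes before N4-C8, and along the path N4-C8 lags behind N4-C1. The path has a single stage. Over the ring as a whole, the three forming and breaking bonds have made 47% of their change in bond order on average at the transition state. As to the overall look of the saddle point, the blind forecast that the transition state would be central holds: this is a central transition state.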